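`CO/[CH:4]=[CH:8]/[CH2:6][O:9][C:1]#[N:5]`

Look at the ring of six atoms that the reacting atoms form at the saddle point: C4, C8, C6, O9, C1 and N5, in that order around the ring. Here is the reaction with each of them labelled: `CO/[CH:4]=[CH:8]/[CH2:6][O:9][C:1]#[N:5]>>CO[C@@H:4]([CH:8]=[CH2:6])[N:5]=[C:1]=[O:9]`. The step drawn here, read from left to right, is a [3,3]-sigmatropic rearrangement of an allylic cyanate or thiocyanate to an isocyanate or isothiocyanate.

What is the starting molecule? Read `CO/[CH:4]=[CH:8]/[CH2:6][O:9][C:1]#[N:5]` from the left. A methoxy group stands on C4, and C4 carries one hydrogen besides. C4 is joined by a double bond to C8, which also carries one hydrogen. As drawn, the methoxy group and C6 stand on opposite sides of that double bond. C6 is a methylene carbon, and it holds O9. O9 links C6 to C1, and C1 is joined by a triple bond to N5, the end of the chain. You are looking at a cyanate group on a methylene carbon.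

Which bonds change? One bond forms: N5-C4, between the nitrogen end of the cyanate group and the carbon that bears the methoxy group. One bond breaks: O9-C6. Four further bonds change their order. C8-C4 drops to a single bond, and C6-C8 rises to a double bond. C1-O9 rises to a double bond, and N5-C1 drops from a triple to a double bond.

What do you have in the product, `CO[C@@H:4]([CH:8]=[CH2:6])[N:5]=[C:1]=[O:9]`? C4 now bears N5, the methoxy group, one hydrogen and C8, and it is a stereocentre as drawn. C8 and C6 make up a terminal double bond, with C6 as the methylene end. N5, C1 and O9 make up the new isocyanate group, in which C1 holds a double bond to each of its two neighbours.

Both barriers count from the reactant at its lowest located minimum, at B3LYP-D3(BJ)/def2-SVP in the gas phase, with geometries and harmonic frequencies of that level; in this class one molecule passes through the saddle point. The energy that vibrations keep at absolute zero, the zero-point energy, differs between starting point and saddle point: that difference is added. This reaction's barrier: 7.9 kcal/mol in electronic energy, 6.6 kcal/mol with zero-point energy; the correction is -1.3 kcal/mol. 168 reactions of the class are counted: their median correction is -0.9 kcal/mol, and four of five run from -1.4 kcal/mol to -0.6 kcal/mol. What to try on a further reaction of the class: take off 0.9 kcal/mol, allow a margin of 0.5 kcal/mol; at least four cases in five stayed inside that. Here: 7.0 kcal/mol with the median correction, 6.6 kcal/mol by the calculation: 0.4 kcal/mol apart, inside the margin.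

How often such an estimate holds was counted on some computed cases of the class; for further cases it may hold less often.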